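The ring of atoms in which the bonds change at the saddle point has six members, and the reaction as drawn holds them all: `CC(=O)O/[CH:5]=[CH:3]/[CH:9]=[CH2:6].c1ccc([CH:1]=[S:4])cc1>>CC(=O)O[C@@H:5]1[CH:3]=[CH:9][CH2:6][C@@H:1](c2ccccc2)[S:4]1`. As drawn, from left to right, this step is a hetero-Diels-Alder reaction of a diene with a thiocarbonyl compound.

Which molecule brings which atoms? The diene is `[CH2:6]=[CH:9]/[CH:3]=[CH:5]/OC(C)=O`, a chain of four carbons in the order C5, C3, C9, C6, with one double bond between C5 and C3 and another between C9 and C6. The thiocarbonyl compound is thiobenzaldehyde, `[S:4]=[CH:1]c1ccccc1`, in which C1 is double-bonded to S4.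

What sits at the reacting atoms? C5, one end of the diene, bears an acetoxy group, attached through its oxygen, and one hydrogen. C6, the other end, is a methylene end with two hydrogens. C1 bears a phenyl group and one hydrogen, and S4 has C1 as its only neighbour.

Which new bonds join the two molecules? Two bonds form: C6-C1 and C5-S4. The transition state is exo, with phenyl as the reference group.

What becomes of the bonds already drawn? C1-S4 drops to a single bond. C3-C5 and C6-C9 each drop to a single bond, and C9-C3 rises to a double bond.

What is new in the product? `CC(=O)O[C@@H:5]1[CH:3]=[CH:9][CH2:6][C@@H:1](c2ccccc2)[S:4]1` has a new ring with S4 as its one heteroatom. C5 now bears the acetoxy group, a hydrogen and S4; C1 bears the phenyl group, a hydrogen and S4; both are stereocentres as drawn.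

In the steps of this class two molecules meet at the saddle point; either barrier is a height above the separated molecules; energies, harmonic frequencies and geometries are from B3LYP-D3(BJ)/def2-SVP, gas phase. Vibrations keep half a quantum each even at absolute zero: the zero-point energy; its change on the way to the saddle point goes into the barrier. This step has an electronic barrier of 3.3 kcal/mol; with zero-point energy it stands at 4.7 kcal/mol: a correction of +1.4 kcal/mol. Four in five corrections among 148 counted steps of this class fall between +0.9 kcal/mol and +1.8 kcal/mol; the median is +1.4 kcal/mol; the step told here lies inside that range. Expect a further step's barrier with zero-point energy to be its electronic barrier plus 1.4 kcal/mol, with a margin of 0.5 kcal/mol, as in at least four of five counted steps of the class. Applied here the rule yields 4.7 kcal/mol, the calculation 4.7 kcal/mol; that leaves 0.0 kcal/mol, which is inside the margin.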